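Two bonds have to be made in `CC[C:5]#[N+:1][CH2-:6].Cl[C:4]#[CH:8]>>CC[C:5]1=[N:1][CH2:6][C:4](Cl)=[CH:8]1`: C5-C8 and C6-C4, and no bond has to be broken outright. The step drawn here, read from left to right, is a 1,3-dipolar cycloaddition of a nitrile ylide to an alkyne. C5, which carries the ethyl group, bonds to C8, the alkyne carbon that bears the hydrogen. C6, the methylene end of the ylide, bonds to C4, the alkyne carbon that bears the chlorine. The atoms C5, N1, C6, C4 and C8 then make up the new ring. The product has a five-membered ring. C8-C4 is drawn as a triple bond in the alkyne and as a double bond in the product, and C5-N1 likewise goes from a triple bond in the ylide to a double bond. In the drawing of the ylide, N1 bears a formal positive charge and C6 a formal negative charge, and the product carries neither.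

How high is the saddle point between the separated molecules and this ring? Does that height stay one number when the kind of energy changes? And how far does the product lie from the starting pair?

One saddle point can carry several barrier values, all correct, and each belongs to a stated kind of energy. The setting, unless another is named: electronic energy, ωB97M-V/def2-TZVP//B3LYP-D3(BJ)/def2-SVP, the gas phase, with a barrier measured from the separated molecules. The bare electronic energy is the starting point, and for it the calculation finds a barrier of 7.2 kcal/mol in electronic energy above the separated molecules at ωB97M-V/def2-TZVP//B3LYP-D3(BJ)/def2-SVP in the gas phase. Zero-point energy is the vibrational energy that a molecule retains at absolute zero. With that term in place, the step has a barrier of 7.9 kcal/mol in electronic energy with zero-point energy above the separated molecules at ωB97M-V/def2-TZVP//B3LYP-D3(BJ)/def2-SVP in the gas phase. Enthalpy is the next kind of energy, and for it the same saddle point stands at a barrier of 7.5 kcal/mol in enthalpy above the separated molecules at ωB97M-V/def2-TZVP//B3LYP-D3(BJ)/def2-SVP in the gas phase.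

Free energy comes next, and its first value is a barrier of 18.0 kcal/mol in free energy (harmonic, 1 atm) above the separated molecules at ωB97M-V/def2-TZVP//B3LYP-D3(BJ)/def2-SVP in the gas phase. The low vibrational modes form the next choice, and their separate treatment leads to a barrier of 18.6 kcal/mol in free energy (low modes after Grimme, 1 atm) above the separated molecules at ωB97M-V/def2-TZVP//B3LYP-D3(BJ)/def2-SVP in the gas phase. The standard state is the final choice. With the other standard state, the harmonic treatment gives a barrier of 16.1 kcal/mol in free energy (harmonic, 1 M) above the separated molecules at ωB97M-V/def2-TZVP//B3LYP-D3(BJ)/def2-SVP in the gas phase, and the treatment of the low modes gives a barrier of 16.7 kcal/mol in free energy (low modes after Grimme, 1 M) above the separated molecules at ωB97M-V/def2-TZVP//B3LYP-D3(BJ)/def2-SVP in the gas phase.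

Where does the step lead? The step has a reaction energy of -96.2 kcal/mol in electronic energy between the minima at the two ends of the path at B3LYP-D3(BJ)/def2-SVP in the gas phase. It also shows a reaction energy of -100.5 kcal/mol in electronic energy between the minima at the two ends of the path at ωB97M-V/def2-TZVP//B3LYP-D3(BJ)/def2-SVP in the gas phase.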